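Start with the groups you can read off around the reacting atoms in `CC(=O)OC[C:6]1([C:9](=O)[N:8]=[N+:2]=[N-:4])CC1>>CC(=O)OC[C:6]1([N:8]=[C:9]=O)CC1.[N:2]#[N:4]`. The step drawn here, read from left to right, is a Curtius rearrangement.

Take the molecule on the left. What sits on C9? A carbonyl oxygen, the ring carbon C6 and the nitrogen N8, so C9 is the carbonyl carbon of an acyl azide. What sits on N8? C9 on one side and N2 on the other. You can follow the azide chain along the drawing: N8 is double-bonded to N2, and N2 is double-bonded to N4. As drawn, N2 carries a formal plus charge and N4 a formal minus charge.

Now look at C6. It holds no hydrogen and has four carbon neighbours: C9, two ring methylene carbons, and a methylene carbon that bears the acetate ester through an oxygen. C6 is one corner of a three-membered carbon ring. The ester group stands on that methylene carbon, and it is drawn the same way on both sides of the arrow.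

Which bonds change? Go through them by label. C6-C9 breaks, so the ring carbon is cut from the carbonyl carbon. N8-N2 breaks, so the azide chain is cut at the nitrogen bound to C9. C6-N8 forms, and this is the one new link between atoms that were apart. In the same step, C9-N8 rises to a double bond and N2-N4 rises to a triple bond. And the three-membered ring? C6 keeps both of its ring bonds.

What is new on the right? The ring carbon C6 now bears an isocyanate group through N8, with N8 double-bonded to C9, and N2 and N4 form a separate molecule of dinitrogen.

B3LYP-D3(BJ)/def2-SVP for energies, geometries and harmonic frequencies alike, an ideal gas at 298.15 K and 1 atm; in this class one molecule passes through the saddle point, and barriers count from the reactant at its lowest located minimum. From electronic to Gibbs free energy a barrier adds three changes: zero-point energy, thermal enthalpy, and entropy times minus the temperature. 38.7 kcal/mol in electronic energy, 35.3 kcal/mol in free energy: a correction of -3.4 kcal/mol. By itself the entropy term is -0.7 kcal/mol: on one molecule's way to the saddle point, translation and nearly all rotation stay as they were. 220 reactions of the class are counted: their median correction is -3.6 kcal/mol, and four of five run from -4.9 kcal/mol to -3.1 kcal/mol; here it lies inside that range. Among these reactions a correction of -3.6 kcal/mol brought the electronic barrier to the one in free energy, within a margin of 1.3 kcal/mol, in at least four cases in five. Here: 35.1 kcal/mol with the median correction, 35.3 kcal/mol by the calculation: 0.2 kcal/mol apart, inside the margin. On the same geometries the more reliable ωB97M-V/def2-TZVP gives this step an electronic barrier of 31.2 kcal/mol.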